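`F[C:2]([CH:9]=[CH2:5])=[CH2:4].N#CCOC(=O)[CH:3]=[CH2:7]`

The question is what the group on C2 does to the barrier when `[CH2:5]=[CH:9][C:2](=[CH2:4])F`, the fluoro member, and `[CH2:5]=[CH:9][C:2](=[CH2:4])C`, the methyl member, each add to `[CH2:7]=[CH:3]C(=O)OCC#N`. The structures come first. In both dienes the varied group sits on C2, an atom that forms no new bond. On the other molecule the ester group sits on C3, and C7 is the methylene end. Two bonds form, C5-C3 and C4-C7, and a six-membered ring closes. In that ring C2-C4 drops to a single bond, C9-C2 rises to a double bond, and C5-C9 and C3-C7 drop to single bonds. C2 itself is next to C4, an end of the new bond C4-C7.

The forecaster reasoned that the difference between the two members would be electronic. It reasoned that a methyl group would donate electron density to the diene. It thought that fluorine would pull density out of the pi system and give a little back through its lone pairs. It expected these two effects to cancel roughly for the occupied orbitals. The forecaster concluded that the methyl member would have the lower barrier, and it judged how wide the gap would be.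

Barriers are counted from the separated molecules; unless something else is named they are given in electronic energy, in the gas phase, at ωB97M-V/def2-TZVP//B3LYP-D3(BJ)/def2-SVP. The blind forecast that the methyl member would have the lower barrier holds: the barrier in electronic energy above the separated molecules at ωB97M-V/def2-TZVP//B3LYP-D3(BJ)/def2-SVP in the gas phase for the fluoro member, 15.2 kcal/mol, is higher than that for the methyl member, 13.6 kcal/mol. As for the width of the gap, the blind forecast of 1.5 kcal/mol for the gap by which the methyl member would lie below the other, both barriers taken in electronic energy above the separated molecules at ωB97M-V/def2-TZVP//B3LYP-D3(BJ)/def2-SVP in the gas phase, came out 0.1 kcal/mol too small, which counts as a hit. Read from the methyl group to the fluoro group on C2, the barrier in electronic energy above the separated molecules at ωB97M-V/def2-TZVP//B3LYP-D3(BJ)/def2-SVP in the gas phase of the fluoro member lies 1.6 kcal/mol above that of the methyl member. The barrier in electronic energy above the separated molecules at B3LYP-D3(BJ)/def2-SVP in the gas phase for the fluoro member, 7.8 kcal/mol, is higher than that for the methyl member, 5.9 kcal/mol.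

Next come the two transition states. Bond orders are Wiberg bond orders in the IAO basis and charges are IAO charges, at B3LYP-D3(BJ)/def2-SVP. Each has two new bonds to inspect: C4-C7, whose end C4 is bonded to C2, and C5-C3, reached from C2 through C9. C4-C7 is further along than C5-C3 at the transition state of the fluoro member, and C4-C7 is further along than C5-C3 at the transition state of the methyl member. The transition state is early in both members. Atom by atom and bond by bond, the two members are about the same in the share of its change in bond order that C5-C3 has made, the share of its change in bond order that C4-C7 has made, the charge on C5, the charge on C3 and the charge on C7, all at the transition state. What remains is C4, the carbon bonded to C2 and an end of C4-C7. The charge on C4 at the transition state of the methyl member, -0.26 e, is more positive than that at the transition state of the fluoro member, -0.30 e.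

Each product holds the six-membered ring with its double bond C9-C2. For the end of the step, the reaction energy in electronic energy between the separate, relaxed molecules of the two sides at ωB97M-V/def2-TZVP//B3LYP-D3(BJ)/def2-SVP in the gas phase for the methyl member, -47.4 kcal/mol, and that for the fluoro member, -47.1 kcal/mol, are about the same.

Does the charge on C4 at the transition state go with the barrier in this pair?

In this pair the lower barrier in electronic energy above the separated molecules at ωB97M-V/def2-TZVP//B3LYP-D3(BJ)/def2-SVP in the gas phase goes with the less negative charge on C4 at the transition state.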